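Let us begin at the reactant end of the path, before any bond has started to change. You read the whole step from this one line: `C[C:6](=[O:8])[C:7](C1OCCO1)=[C:2]=[O:1].[CH2:3]=[O:10]>>C[C:6]1=[C:7](C2OCCO2)[C:2](=[O:1])[O:10][CH2:3][O:8]1`. The step drawn here, read from left to right, is a [4+2] cycloaddition of an alpha-oxoketene with a carbonyl compound to a 1,3-dioxin-4-one.

What do you have on the left? One molecule is the alpha-oxoketene. Its ketene unit is the chain of C7, C2 and O1: C7 is double-bonded to C2, and C2 is double-bonded to O1. C2 carries nothing else. C7 bears two further groups. One is an acetyl group, with C6 as its carbonyl carbon, O8 as its carbonyl oxygen and a methyl group on C6. The other is a cyclic acetal, a five-membered ring of two oxygens and three carbons, joined to C7 through the carbon that stands between the two oxygens. The other molecule is formaldehyde: C3 is double-bonded to O10 and carries two hydrogens and no other group.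

Which bonds form? There are two. O8-C3 forms, so the acetyl oxygen ends up on the formaldehyde carbon. C2-O10 forms, so the formaldehyde oxygen ends up on the ketene carbon. Which bonds change their order? C6-C7 rises to a double bond. O8-C6 drops to a single bond, C7-C2 drops to a single bond, and C3-O10 drops to a single bond. Does anything break? Every link present on the left is still there on the right, and O1 remains on C2 as a carbonyl oxygen.

Now read the right-hand side. The product holds a six-membered ring made of C6, C7, C2, O10, C3 and O8. C3 is a methylene carbon between O8 and O10. C2 is a carbonyl carbon bonded to O10 and C7. C6 and C7 are joined by the double bond of the ring, with the methyl group still on C6 and the cyclic acetal still on C7.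

At B3LYP-D3(BJ)/def2-SVP in the gas phase: electronic energies, counted from the complex of the two partners; a bond's progress is the share made of its change in Wiberg bond order between the path's two ends. 9.9 kcal/mol is the barrier, -26.2 kcal/mol the reaction energy. The saddle point in numbers: O8-C3 2.07 Å (bond order 0.24) and C2-O10 2.10 Å (bond order 0.20). 21%: so far, on the mean, the two forming bonds have come at the saddle point; over 141 steps of the class, computed alike, the median is 24%, and the middle eight tenths run from 18% to 32%: this step lies inside that span. Of these steps the half with a reaction energy of -22.9 kcal/mol or under has its saddle points at a median of 22%, the other half at 27%: in this class the bonds have come less far at the saddle points of the more downhill steps; this step is of the more downhill half. Three classes, computed alike and ordered by their median reaction energies, each with that median and, behind it, the median of how far the bonds have come at its saddle points: 44 steps of the kind a [2+2] cycloaddition of a ketene with an alkyne to a cyclobutenone: -40.1 kcal/mol, 42%; this step's own class, 141 steps: -22.9 kcal/mol, 24%; 193 steps of the kind a loss of carbon monoxide from a pyrrole-2,3-dione to an imidoylketene: +37.8 kcal/mol, 74%. Within 8 points of the median of this step's class: there lie eight of ten or more of its steps, and so much a next step of the class has to allow for; less far the more downhill that next step is. At the more reliable ωB97M-V/def2-TZVP the median reaction energy for the loss of carbon monoxide from a pyrrole-2,3-dione to an imidoylketene would be about +29 kcal/mol in place of +37.8 kcal/mol.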